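`C/[N:8]=[N+:7](\C)[N-:6]C.N#CC[CH:4]=[CH2:9]>>C[N:8]1[N:7](C)[N:6](C)[C@@H:4](CC#N)[CH2:9]1`

`C/[N:8]=[N+:7](\C)[N-:6]C.C[CH:4]=[CH2:9]>>C[N:8]1[N:7](C)[N:6](C)[C@@H:4](C)[CH2:9]1`

Each of the two reactions drawn here, read from left to right, is a 1,3-dipolar cycloaddition of an azimine to an alkene.

The cyanomethyl member carries a cyanomethyl group on C4 of the alkene, and the methyl member carries a methyl group on that same atom; every other atom of the two drawings is alike. The azimine is the same molecule in both members: a chain of three nitrogens, N8, N7 and N6, each bearing one methyl group, with a double bond between N8 and N7, a formal positive charge on the middle atom N7 and a formal negative charge on N6. The alkene of the cyanomethyl member is allyl cyanide, in which a methylene joins the cyano group to C4; that of the methyl member is propene. In both members two bonds form: N8-C9 forms at the methylene end of the alkene, and N6-C4 forms at the substituted carbon. No bond breaks as drawn, while N8-N7 drops to a single bond and C9-C4 drops to a single bond. The changed group stands directly on a reacting atom: C4 receives the new bond to N6, and its neighbour C9 bears hydrogens alone. Each product is a saturated, uncharged five-membered ring of N8, N7, N6, C4 and C9, with one methyl group on each nitrogen and the group of its member on C4.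

Both kinds of energy rest on the geometries computed at B3LYP-D3(BJ)/def2-SVP, and the harmonic frequencies are computed there too; either member's barrier starts from the separated molecules; gaps of 1.0 kcal/mol or less are left uncalled; the level and the medium stay the same throughout: B3LYP-D3(BJ)/def2-SVP, in the gas phase; a free energy here means 298.15 K and an ideal gas at 1 atm for every molecule; two freely moving molecules have become one body at the saddle point, which trades translation and rotation for vibration, and the free energy counts this trade where the electronic energy does not.

In electronic energy, the cyanomethyl member has a barrier of 12.1 kcal/mol and the methyl member one of 15.9 kcal/mol; between the two lies a gap of 3.8 kcal/mol, the cyanomethyl member being the lower.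

In free energy the calculation gives 27.1 kcal/mol for the cyanomethyl member and 30.5 kcal/mol for the methyl member: the two lie 3.4 kcal/mol apart, and the cyanomethyl member has the lower barrier.

The cyanomethyl member's barrier moves by +15.0 kcal/mol from electronic energy to free energy, the methyl member's by +14.6 kcal/mol; the gap, the methyl member's barrier less the cyanomethyl member's, goes from +3.8 kcal/mol to +3.4 kcal/mol: a move of 0.4 kcal/mol.

Among 189 counted pairs that 162 reactions of the class form, a barrier's move has a median size of 15.6 kcal/mol, a gap's move one of 0.5 kcal/mol, and eight of ten gaps move by no more than 1.0 kcal/mol; among the 117 pairs with a called gap in electronic energy the order is the same in free energy for 98, the other way round for none and too close to call for 19; the count takes in this pair too.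

For a further pair of this class, the gap in free energy is estimated as the gap in electronic energy, plus or minus 1.0 kcal/mol in eight cases of ten; a single barrier is another matter: its median move, 15.6 kcal/mol, is at least twice the gap's, 0.5 kcal/mol; these numbers are on the change of the kind of energy alone, not on how true the harmonic treatment is.

This pair's own move of the gap, 0.4 kcal/mol, lies within the 1.0 kcal/mol that covers eight cases of ten; the cyanomethyl member has the lower barrier in electronic energy and in free energy alike: the order holds.

How often such an estimate holds was counted on some computed cases of the class; for further cases it may hold less often.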